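Two molecules, one step. I read them as drawn: `c1cncc([C:4](c2cccnc2)=[O+:5][O-:8])c1.C[OH:6]>>C[O:6][C:4](c1cccnc1)(c1cccnc1)[O:5][OH:8]`. C4 is the central carbon of the molecule with the two rings. It carries two pyridine rings, each joined through a ring carbon, and it is double-bonded to O5. O5 carries the formal plus charge and is joined to O8. O8 carries the formal minus charge and has no hydrogen on it. The other molecule has one oxygen, O6, which bears a methyl group and H6. So the groups next to the reacting atoms are plain: two rings on C4, a methyl group on O6.

As drawn, from left to right, this step is an addition of the O-H bond of a single water or alcohol molecule across a carbonyl oxide, computed in the gas phase.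

Now the drawn changes. On the right-hand side, C4 holds four groups: the two rings, O5 and O6. C4-O6 forms. O8-H6 forms. O6-H6 breaks. C4-O5 drops to a single bond. So H6 ends up on O8, and the methoxy group ends up on C4. That settles what is drawn. The path is what stays open, and I take it from the reactant end.

I fix my terms now. Unless the sentence names something else, read every energy as electronic energy at B3LYP-D3(BJ)/def2-SVP in the gas phase and every barrier as measured from the complex of the two partners. Also, the bond orders are of Wiberg's kind, in the IAO basis and the charges are IAO charges.

I watch C4-O6, O8-H6 and O6-H6 along the path. At 25% of the stretch of the path in which the bonds change, the electronic energy at B3LYP-D3(BJ)/def2-SVP in the gas phase is 6.1 kcal/mol above the complex of the two partners, with C4-O6 at 2.16 Å (bond order 0.20), O8-H6 at 1.51 Å (0.23), O6-H6 at 1.04 Å (0.64).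

Where does the transition state lie? The transition state comes at 34% of the stretch of the path in which the bonds change.

How high does it stand? The calculation gives a 7.1 kcal/mol barrier at B3LYP-D3(BJ)/def2-SVP in the gas phase, in electronic energy, above the complex of the two partners. Beside it stands a 6.5 kcal/mol barrier at ωB97M-V/def2-TZVP//B3LYP-D3(BJ)/def2-SVP in the gas phase, in electronic energy, above the complex of the two partners.

How far have the bonds come at that saddle point? Judged by how far the bond changes have come at the transition state, 32% on average (under 40% early, over 60% late), the transition state is early; the per cent of the stretch says where it lies on the way, which is another measure.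

Is any one of C4-O6, O8-H6 and O6-H6 out in front there? At the transition state, C4-O6, O8-H6 and O6-H6 are about equally far along.

Do O8-H6 and O6-H6 change together or one after the other? Along the path O8-H6 and O6-H6 change together. Along the path the bonds change in one stage.

I go on to the far side of the saddle point and look at C4-O6 again, then at H6 and its two oxygens, O8 and O6. At 95% of the stretch of the path in which the bonds change, the electronic energy at B3LYP-D3(BJ)/def2-SVP in the gas phase is 20.7 kcal/mol below the complex of the two partners, with C4-O6 at 1.45 Å (bond order 0.90), O8-H6 at 0.98 Å (0.80), O6-H6 at 1.83 Å (0.07).

The point at 95% of that stretch is not the path's end: its energy stands 6.2 kcal/mol above the minimum at the product end of the path. The step comes out with a -26.9 kcal/mol reaction energy at B3LYP-D3(BJ)/def2-SVP in the gas phase, in electronic energy, between the minima at the two ends of the path.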